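Question: in the step `O=[CH:5][NH:1]CCO>>[H][H].O=[C:5]=[N:1]CCO`, which bonds change between which atoms, and how is the barrier of this step, and of a further step of its class, to be stated?

The bonds change in a ring of four reacting atoms at the saddle point: N1, C5, H5 and H1. In this step a hydrogen-hydrogen bond forms, a carbon-hydrogen bond breaks, a hydrogen-nitrogen bond breaks and a carbon-nitrogen single bond becomes a double bond; the steps of its class, steps that start from one molecule, taken from two public data sets and computed anew, all share this pattern of bonds between the same elements. For the class it counts which bonds change and which of them share an atom, nothing else in the molecule; no member has more than 8 non-hydrogen atoms.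

The reactant is a formamide whose nitrogen carries a two-carbon chain ending in a hydroxyl group. C5 is the formyl carbon and bears a doubly bonded oxygen, H5 and N1. N1 is an amide nitrogen and bears C5, H1 and a methylene end of the chain. H5 and H1 therefore stand on adjacent atoms, joined by N1-C5. All the species are neutral as drawn. C5-H5 breaks at the carbon end of the ring, and N1-H1 breaks at the nitrogen end. H1-H5 forms between the two hydrogens, and this new bond makes molecular hydrogen, one of the two products. N1-C5 rises to a double bond. The other product is an isocyanate, in which C5 now bears two double bonds, one to oxygen and one to N1, and no hydrogen, and N1 bears no hydrogen.

The two barriers are taken from the minimum at the reactant end of the path; one level serves throughout, B3LYP-D3(BJ)/def2-SVP, for geometries and harmonic frequencies too; free energies are for an ideal gas at 1 atm, 298.15 K; in this class one molecule passes through the saddle point. From electronic to Gibbs free energy a barrier adds three changes: zero-point energy, thermal enthalpy, and entropy times minus the temperature. A correction of -7.5 kcal/mol leads from this step's barrier of 84.5 kcal/mol in electronic energy to 77.0 kcal/mol in free energy. Taken alone the entropy term amounts to -0.7 kcal/mol; with one molecule, translation is kept and rotation nearly so, and what changes is vibration. 50 of this class's steps give a median correction of -7.0 kcal/mol; their middle four fifths span -8.6 kcal/mol to -6.2 kcal/mol; the step told here lies inside that range. An estimate for a further step of the class: its electronic barrier with 7.0 kcal/mol taken off, give or take 1.6 kcal/mol; at least four counted steps in five bear that out. Applied here the rule yields 77.5 kcal/mol, the calculation 77.0 kcal/mol; that leaves 0.5 kcal/mol, which is inside the margin.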